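A propyl group and a methyl group sit on the carbon of the sulfine, and a trifluoromethyl group sits on one end of the triple bond of the other molecule: the reaction as drawn is `CCC/[C:4](C)=[S+:1]/[O-:3].FC(F)(F)[C:9]#[CH:6]>>CCC[C@@:4]1(C)[S:1][O:3][CH:6]=[C:9]1C(F)(F)F`. The step drawn here, read from left to right, is a 1,3-dipolar cycloaddition of a sulfine (a thiocarbonyl oxide) to an alkyne.

In the sulfine `CCC/[C:4](C)=[S+:1]/[O-:3]`, C4 carries the propyl chain and the methyl group and is doubly bonded to S1. C4 bears no hydrogen. S1 carries a formal positive charge and is bonded to O3, which carries a formal negative charge, so the three atoms C4, S1 and O3 make up the dipole. The alkyne `[CH:6]#[C:9]C(F)(F)F` is a terminal one: C6 bears a hydrogen, C9 bears the trifluoromethyl group, and the triple bond joins these two carbons. Neither molecule has any other multiple bond.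

The ends of the dipole are paired with the alkyne carbons in one definite sense: C4 is joined to C9, the carbon with the trifluoromethyl group, and O3 is joined to C6, the carbon with the hydrogen. Two bonds form, C4-C9 and O3-C6. C4-S1 drops to a single bond, and C9-C6 drops to a double bond. The drawn product `CCC[C@@:4]1(C)[S:1][O:3][CH:6]=[C:9]1C(F)(F)F` has a new five-membered ring of C4, S1, O3, C6 and C9, and S1 and O3 carry no formal charge in it. C4 now bears four different neighbours, S1, C9, the propyl chain and the methyl group, and is drawn as a stereocentre of one configuration.

Geometries from B3LYP-D3(BJ)/def2-SVP; on them electronic energies in the gas phase, barriers from the separated molecules. 20.3 kcal/mol at M06-2X/def2-TZVP, 19.5 kcal/mol at ωB97M-V/def2-TZVP: this step's barrier moves by -0.8 kcal/mol between the two. Of its class 511 steps are computed alike: for them that move has a median of -0.5 kcal/mol, and eight of ten lie between -1.1 kcal/mol and +0.2 kcal/mol: this step lies inside that span. Between M06-2X/def2-TZVP and ωB97M-V/def2-TZVP the class's median move is small, -0.5 kcal/mol: on a next step of this class computed alike it is the allowance that counts: 0.7 kcal/mol around the barrier at M06-2X/def2-TZVP with the median added, as in eight of ten or more of these steps. Held against this step: the sum, 19.8 kcal/mol, lies 0.3 kcal/mol from the barrier at ωB97M-V/def2-TZVP, 19.5 kcal/mol: inside the allowance.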